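What could the forecaster see, and what could it not? The forecaster was given the structures, the bonds that change, the level and the medium, and no number of the calculation. The drawing comes to this: `COC(=O)CC[C@H:3]([CH3:4])[N+:1](C)(C)[O-:8]>>COC(=O)CC[CH:3]=[CH2:4].C[N:1](C)[OH:8]`. The step drawn here, read from left to right, is a Cope elimination.

What can be read from that drawing? N1 carries a positive formal charge, two methyl groups and O8, which carries a negative formal charge. C3 bears N1, C4 and a chain that ends in the methyl ester group. C4 is a methyl carbon, and H4 is one of its hydrogens. On the right, C3 and C4 share a double bond, and O8 carries the former H4. H4-O8 forms, and H4-C4 and C3-N1 break.

What may be reasoned from this alone? The forecaster pictured O8 taking H4 from C4 in a cyclic motion coupled to the cleavage of C3-N1. The forecaster judged that the ester group would neither help nor hinder the transition state. The forecaster reasoned that the alkene end would give the barrier no help, since it would carry no extra alkyl or aryl stabilisation. The forecaster pictured H4-C4 stretched and H4-O8 still long at the transition state. The forecaster judged the step to be close to thermoneutral, so it expected a central transition state.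

Each of these claims needs a number behind it. Does a saddle point exist between the two ends at all? The optimised structure has a single imaginary frequency of 1124i cm-1. Which bonds carry that motion? Of the stretching of the three forming and breaking bonds in the imaginary mode, H4-O8 makes up 53%, and of the stretching of the three forming and breaking bonds in the imaginary mode, H4-C4 makes up 47%. Of the stretching of the three forming and breaking bonds in the imaginary mode, C3-N1 makes up 0%.

Where does the hydrogen stand at that point? On the carbon side, the calculation starts from H4-C4 at 1.10 Å at the reactant end of the path and arrives at H4-C4 at 1.34 Å at the transition state. For that bond, the forecast of 1.32 Å for H4-C4 was 0.02 Å too short, which counts as a hit. And on the oxygen side? The path ends with H4-O8 at 0.97 Å at the product end of the path and passes through H4-O8 at 1.27 Å at the transition state. The forecast of 1.34 Å for H4-O8 was 0.07 Å too long, which counts as a hit. The third bond still needs its figures. For the carbon-nitrogen bond the calculation has C3-N1 at 1.55 Å at the reactant end of the path and C3-N1 at 2.10 Å at the transition state.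

Distances are one measure, and a sceptic asks for a second one. For the electrons, charges are IAO charges and bond orders are Wiberg bond orders in the IAO basis, at B3LYP-D3(BJ)/def2-SVP. What do the atoms of the ring-like array carry? The calculation sets -0.72 e on O8 at the reactant end of the path against -0.50 e on O8 at the transition state. Nitrogen shows 0.28 e on N1 at the reactant end of the path against 0.11 e on N1 at the transition state. The migrating hydrogen has 0.17 e on H4 at the reactant end of the path against 0.24 e on H4 at the transition state.

What remains of each bond at the saddle point? The structure shows H4-O8 with a bond order of 0.41, H4-C4 with a bond order of 0.48 and C3-N1 with a bond order of 0.39. Beside them stands C4-C3 with a bond order of 1.35. How far has each bond travelled from one end to the other? H4-O8 has made 48% of its change in bond order, H4-C4 has made 49% of its change in bond order, and C3-N1 has made 56% of its change in bond order. H4-C4 and H4-O8 are about equally far along at the transition state. On average the three forming and breaking bonds stand at 51% of their change in bond order at the transition state. As to the position of the saddle point on the path, the blind forecast that the transition state would be central holds: the transition state is central.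

That leaves the energy, and the convention has to be settled before any figure means anything: the setting, unless another is named: enthalpy, ωB97M-V/def2-TZVP//B3LYP-D3(BJ)/def2-SVP, the gas phase, with a barrier measured from the minimum at the reactant end of the path. What separates the two ends of the path? The calculation places a 1.0 kcal/mol reaction energy in enthalpy between the minima at the two ends of the path at ωB97M-V/def2-TZVP//B3LYP-D3(BJ)/def2-SVP in the gas phase between them.

Does a surrounding medium move the barrier? For acetonitrile, the barrier, counted from the reactant at its lowest located minimum, rises by 3.4 kcal/mol on the way from the gas phase into a conductor-like polarizable continuum model of acetonitrile, at B3LYP-D3(BJ)/def2-SVP, in electronic energy. With the second model of that medium, the barrier, counted from the reactant at its lowest located minimum, rises by 2.1 kcal/mol on the way from the gas phase into the SMD (solvation model based on density) continuum model of acetonitrile, at B3LYP-D3(BJ)/def2-SVP, in electronic energy. And toluene? The barrier, counted from the reactant at its lowest located minimum, rises by 1.7 kcal/mol on the way from the gas phase into a conductor-like polarizable continuum model of toluene, at B3LYP-D3(BJ)/def2-SVP, in electronic energy. With its second model, the barrier, counted from the reactant at its lowest located minimum, moves by 0.4 kcal/mol on the way from the gas phase into the SMD (solvation model based on density) continuum model of toluene, at B3LYP-D3(BJ)/def2-SVP, in electronic energy: the two values count as about the same.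

How much hangs on the choice of functional and basis set? With the saddle point and the minima on both sides kept as optimised at B3LYP-D3(BJ)/def2-SVP, the barrier in enthalpy above the minimum at the reactant end of the path in the gas phase comes to 13.2 kcal/mol at B3LYP-D3(BJ)/def2-SVP, 16.2 kcal/mol at B3LYP-D3(BJ)/def2-TZVP, 22.8 kcal/mol at M06-2X/6-311+G(d,p), 21.1 kcal/mol at ωB97X-D/def2-TZVP and 22.3 kcal/mol at ωB97M-V/def2-TZVP. The blind forecast of 28.0 kcal/mol for the barrier in enthalpy above the minimum at the reactant end of the path at ωB97M-V/def2-TZVP//B3LYP-D3(BJ)/def2-SVP in the gas phase was 5.7 kcal/mol too high.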